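Let us put the step on the board: `[N:9]1(C)[C@H]2C[C@H](CC[C@H]2CC1)OCc1ccccc1.C[CH2:6][Br:4]>>C[N@+:9]1([CH2:6]C)CC[C@@H]2CC[C@H](OCc3ccccc3)C[C@@H]21.[Br-:4]`

Look at the two reacting centres. In the substrate, N9 carries a methyl group and two ring carbons, one of them a ring-fusion carbon. The ring holding the amine is five-membered and shares an edge with a six-membered carbocycle, and that carbocycle bears a benzyloxy group. In the bromoethane, C6 is a methylene carbon carrying a methyl group and Br4. Between the two sides of the board, N9-C6 forms and C6-Br4 breaks. In the product, N9 carries four carbons and a formal positive charge, and Br4 is a bromide ion.

The step is a displacement of halide from an alkyl halide by a tertiary amine.

So we have one saddle point to talk about, and several questions to put to it. How high does it stand? What happens to that figure when we change the kind of energy? And where does the count begin?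

For the numbers, gas-phase electronic energy is meant, counted from the separated molecules, except where stated. Energies and structures are those of OrbMol v2, which is a neural network potential. On that footing this step has a 17.6 kcal/mol barrier above the isolated molecules, in electronic energy. The path was traced from a single starting conformer.

Now we change the kind of energy, and we need one definition on the board. In the treatment of low modes after Grimme, each vibration's entropy lies between that of a harmonic oscillator and that of a free rotor, the softer vibrations lying closer to the rotor, while zero-point energy and enthalpy stay harmonic. With that treatment in place, the barrier from the isolated molecules goes up by 14.4 kcal/mol as free energy (low modes treated after Grimme, at 298 K and 1 atm) replaces electronic energy. The step now carries a 32.0 kcal/mol barrier above the separated molecules, in free energy.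

Next we move the place where the count begins, and keep the saddle point where it is. Counting from the two partners' complex instead of the isolated molecules puts 7.5 kcal/mol on the electronic barrier. This step shows a 25.1 kcal/mol barrier above the complex of the two partners, in electronic energy. For the same saddle point, the other kind of energy gives a 26.6 kcal/mol barrier above the two partners' complex, in free energy. The potential imitates ωB97M-V in def2-TZVPD.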